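Student: Which bonds change when this alkyne meets cyclohexyl azide, and how high does the barrier lie?

Tutor: Begin with the drawing: `O=C(NC1CCCC1)[C@@H](c1ccccc1)N(C(=O)[C:4]#[CH:8])c1ccc2ccccc2c1.C1CCC([N:3]=[N+:7]=[N-:6])CC1>>O=C(NC1CCCC1)[C@@H](c1ccccc1)N(C(=O)[c:4]1[cH:8][n:3](C2CCCCC2)[n:7][n:6]1)c1ccc2ccccc2c1`. On the substrate, C8 carries only its hydrogen, and C4 carries the amide carbonyl. The amide nitrogen bears a naphthyl group and a carbon with a phenyl ring and a cyclopentyl amide on it. On the azide, N3 carries the cyclohexyl ring, N7 is the central nitrogen and N6 is the terminal one. Between the two molecules, C8-N3 forms and C4-N6 forms.

As drawn, the step is a cycloaddition of an azide to a terminal alkyne that gives the 1,4-triazole.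

Now let us see what could be reasoned from the drawing. The forecaster was given the drawings, the bonds that change, the method and what was asked, but no number. One would expect a barrier because the linear azide and the alkyne should both have to bend before much bonding is repaid. The forecaster reasoned that the carbonyl would lower the alkyne's acceptor orbital and help moderately. It argued that a tertiary amide would activate less than an ester or ketone, since nitrogen donation should compete. The forecaster expected C8-N3 to be shorter than C4-N6 in the transition state. It reasoned that C8 would be the electrophilic end of the alkyne and that N3 would carry a large share of the azide's donor orbital. It reasoned that the amide on C4 would keep C4-N6 longer. The structures and energies stem from OrbMol v2 (a neural network potential). The potential was trained to match ωB97M-V/def2-TZVPD. A small network taught on like steps at the potential's target DFT level corrected geometries and energies alike.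

Now the transition state. The calculation finds lengths of 2.08 Å for C8-N3 and 2.14 Å for C4-N6 in the transition structure. The forecast of 2.09 Å for C8-N3 ended up 0.01 Å too long. The guess of 2.24 Å for C4-N6 lay 0.10 Å too long.

How much bonding does that geometry carry? The charges and the Wiberg bond orders are from GFN2-xTB. The saddle point shows C8-N3 with a bond order of 0.29 in the transition state and C4-N6 with a bond order of 0.26. Within the alkyne and azide units, the same structure has C8-C4 with a bond order of 2.52, N3-N7 with a bond order of 1.49 and N7-N6 with a bond order of 2.05. In the product, the new ring has a C8-N3 distance of 1.34 Å at the product end of the path and C4-N6 at 1.36 Å in the path's last minimum.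

So what is the barrier? Barriers count from the complex of the two partners, in gas-phase electronic energy. The climb comes out as a 22.3 kcal/mol barrier. The blind guess of 20.0 kcal/mol for the barrier turned out 2.3 kcal/mol too low. The step closes with a -71.5 kcal/mol reaction energy, from start to end of the path. The start is one located arrangement of the partners, in one conformer, which need not be the lowest.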